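Note to self on `Fc1c(F)c(F)c([CH:1]2[CH:5]=[CH:7][CH:4]=[CH:9]2)c(F)c1F` going to `Fc1c(F)c(F)c([C:1]2=[CH:5][CH:7]=[CH:4][CH2:9]2)c(F)c1F`. On seeing the structures, the forecaster thought of a sigmatropic hydrogen shift in a substituted cyclopentadiene. What the drawings say is plain enough. C1 is the saturated ring carbon, and it carries both H1 and the pentafluorophenyl group. C9 is its neighbour in the five-membered ring. H1-C1 breaks and H1-C9 forms, and the two double bonds of the ring move round accordingly. The labelled reaction, for later reference, is `Fc1c(F)c(F)c([C@@H:1]2[CH:5]=[CH:7][CH:4]=[CH:9]2)c(F)c1F>>Fc1c(F)c(F)c([C:1]2=[CH:5][CH:7]=[CH:4][CH2:9]2)c(F)c1F`.

On the barrier, the forecaster reasoned that the ring keeps the two ends close, so that the hydrogen would have only a short way to travel. It reasoned that the unsubstituted ring gives the reference value for this kind of shift. The aryl group should come into conjugation with the diene in the product, and the forecaster thought that some of this delocalization would already help on the way up. It also expected the fluorinated ring to stabilize negative character building up on the two carbons that the hydrogen bridges. The forecaster concluded that the barrier should come out somewhat under that of the unsubstituted ring.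

On the geometry, the forecaster pictured the hydrogen bridging C1 and C9 at roughly equal distances. Both distances were expected to be stretched beyond an ordinary bond to hydrogen, yet short of a full break. The forecaster argued that an exergonic step should leave the breaking bond marginally the shorter of the two. The position of the transition state was guessed as central, with the hydrogen expected about midway across.

Now the calculation, geometry before energy. The bond to be given up starts with H1-C1 at 1.11 Å at the reactant end of the path. At the saddle point the optimised structure has H1-C1 at 1.30 Å at the transition state. The forecast of 1.38 Å for H1-C1 is 0.08 Å longer than the calculated value and counts as a hit. The new bond appears there with H1-C9 at 1.33 Å. For this second distance, the forecast of 1.42 Å for H1-C9 is 0.09 Å longer than the calculated value and counts as a hit. The saddle point carries a single imaginary frequency of 1187i cm-1.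

A convention for what comes next: charges are IAO charges and bond orders are Wiberg bond orders in the IAO basis, at B3LYP-D3(BJ)/def2-SVP. The hydrogen is tied to its two carbons with an H1-C1 bond order of 0.45 at the transition state and an H1-C9 bond order of 0.40. Counted as progress, the two forming and breaking bonds have made 47% of their change in bond order on average. The calculation also finds a synchronicity of 0.94 at the transition state, and along the path the bonds change in one stage. As to where the saddle point lies on the path, the blind forecast that the transition state would be central holds: the saddle point is central.

Last, the energies, with their convention up front: barriers are counted from the reactant at its lowest located minimum; unless something else is named they are given in free energy (harmonic, 1 M), in the gas phase, at ωB97M-V/def2-TZVP//B3LYP-D3(BJ)/def2-SVP. Across the whole step the computed balance is a reaction energy of -4.5 kcal/mol in free energy (harmonic, 1 M) between the separate, relaxed molecules of the two sides at ωB97M-V/def2-TZVP//B3LYP-D3(BJ)/def2-SVP in the gas phase. The climb to the saddle point comes out as a barrier of 23.0 kcal/mol in free energy (harmonic, 1 M) above the reactant at its lowest located minimum at ωB97M-V/def2-TZVP//B3LYP-D3(BJ)/def2-SVP in the gas phase. Set against that number, the blind forecast of 22.0 kcal/mol for the barrier in free energy (harmonic, 1 M) above the reactant at its lowest located minimum at ωB97M-V/def2-TZVP//B3LYP-D3(BJ)/def2-SVP in the gas phase lies 1.0 kcal/mol under the calculated value and counts as a hit.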